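I start from the drawing: `C[N+:5](C)([O-:8])[CH2:7]/[CH:2]=[CH:9]/c1ccccn1>>C[N:5](C)[O:8][C@H:9](c1ccccn1)[CH:2]=[CH2:7]`. N5 carries two methyl groups, the oxygen O8 and the methylene carbon C7, and it has a formal plus charge. O8 has a formal minus charge. C7 is joined to C2, and C2 is double-bonded to C9. C9 carries the pyridine ring. On the right, O8 is joined to C9 and N5 has lost C7. So C9-O8 forms and C7-N5 breaks. C2-C7 rises to a double bond and C9-C2 drops to a single bond. As drawn, from left to right, this step is a [2,3]-Meisenheimer rearrangement of an allylic amine oxide.

What should the climb cost? The forecaster reasoned that the oxygen of the amine oxide was nucleophilic. It thought the nitrogen-oxygen bond weak and polarized. It expected the pyridine ring to help the transition state by spreading charge at C9. For the overall energy, the forecaster reasoned that losing the charge separation would pay. It expected a strong carbon-oxygen bond to be gained as well. It expected the conjugation between the alkene and the pyridine ring to be lost at C9. It concluded that the gain should outweigh the loss.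

I need a convention before any energy. Unless something else is named, an energy here is an electronic energy at ωB97M-V/def2-TZVP on geometries from B3LYP-D3(BJ)/def2-SVP in the gas phase and a barrier is counted from the reactant at its lowest located minimum. The calculation gives a barrier of 21.1 kcal/mol in electronic energy above the reactant at its lowest located minimum at ωB97M-V/def2-TZVP//B3LYP-D3(BJ)/def2-SVP in the gas phase. The blind forecast of 20.0 kcal/mol for the barrier in electronic energy above the reactant at its lowest located minimum at ωB97M-V/def2-TZVP//B3LYP-D3(BJ)/def2-SVP in the gas phase lies 1.1 kcal/mol under the calculated value and counts as a hit.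

I go through the kinds of energy one at a time. Zero-point energy comes in first, and I write down a barrier of 19.4 kcal/mol in electronic energy with zero-point energy above the reactant at its lowest located minimum at ωB97M-V/def2-TZVP//B3LYP-D3(BJ)/def2-SVP in the gas phase. For enthalpy I note a barrier of 19.3 kcal/mol in enthalpy above the reactant at its lowest located minimum at ωB97M-V/def2-TZVP//B3LYP-D3(BJ)/def2-SVP in the gas phase. Free energy is next, with a barrier of 19.8 kcal/mol in free energy (harmonic, 1 atm) above the reactant at its lowest located minimum at ωB97M-V/def2-TZVP//B3LYP-D3(BJ)/def2-SVP in the gas phase. Then I change the treatment of the low modes and reach a barrier of 19.6 kcal/mol in free energy (low modes after Grimme, 1 atm) above the reactant at its lowest located minimum at ωB97M-V/def2-TZVP//B3LYP-D3(BJ)/def2-SVP in the gas phase. For a free energy of dissolved species, the standard state is the reference concentration at which each species is counted. Changing that state, I get a barrier of 19.8 kcal/mol in free energy (harmonic, 1 M) above the reactant at its lowest located minimum at ωB97M-V/def2-TZVP//B3LYP-D3(BJ)/def2-SVP in the gas phase. The same change with the other treatment of the low modes brings me to a barrier of 19.6 kcal/mol in free energy (low modes after Grimme, 1 M) above the reactant at its lowest located minimum at ωB97M-V/def2-TZVP//B3LYP-D3(BJ)/def2-SVP in the gas phase.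

Now I keep the structures and change the method. Keeping the structures of the saddle point and of the minima on both sides as B3LYP-D3(BJ)/def2-SVP gave them, the barrier in electronic energy above the reactant at its lowest located minimum in the gas phase is 9.4 kcal/mol at B3LYP-D3(BJ)/def2-SVP, 21.3 kcal/mol at M06-2X/6-31G(d), 12.7 kcal/mol at PBE0-D3(BJ)/def2-SVP, 15.7 kcal/mol at PBE0-D3(BJ)/def2-TZVP and 21.1 kcal/mol at ωB97M-V/def2-TZVP. I measure each one against the method of the geometry. With B3LYP-D3(BJ)/def2-SVP as the reference, PBE0-D3(BJ)/def2-SVP//B3LYP-D3(BJ)/def2-SVP gives a barrier, counted from the reactant at its lowest located minimum, that is 3.3 kcal/mol higher, in electronic energy in the gas phase. With B3LYP-D3(BJ)/def2-SVP as the reference, PBE0-D3(BJ)/def2-TZVP//B3LYP-D3(BJ)/def2-SVP gives a barrier, counted from the reactant at its lowest located minimum, that is 6.3 kcal/mol higher, in electronic energy in the gas phase. With B3LYP-D3(BJ)/def2-SVP as the reference, M06-2X/6-31G(d)//B3LYP-D3(BJ)/def2-SVP gives a barrier, counted from the reactant at its lowest located minimum, that is 11.9 kcal/mol higher, in electronic energy in the gas phase.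

The continuum models come last. I take one solvent first. Going from the gas phase to a conductor-like polarizable continuum model of toluene at B3LYP-D3(BJ)/def2-SVP, in electronic energy, raises the barrier, counted from the reactant at its lowest located minimum, by 2.5 kcal/mol. Going from the gas phase to the SMD (solvation model based on density) continuum model of toluene at B3LYP-D3(BJ)/def2-SVP, in electronic energy, raises the barrier, counted from the reactant at its lowest located minimum, by 1.8 kcal/mol. Then I take the other solvent. Going from the gas phase to a conductor-like polarizable continuum model of acetonitrile at B3LYP-D3(BJ)/def2-SVP, in electronic energy, raises the barrier, counted from the reactant at its lowest located minimum, by 4.5 kcal/mol. Going from the gas phase to the SMD (solvation model based on density) continuum model of acetonitrile at B3LYP-D3(BJ)/def2-SVP, in electronic energy, raises the barrier, counted from the reactant at its lowest located minimum, by 3.5 kcal/mol.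

Now I follow the step to its end. I note a reaction energy that comes to -10.9 kcal/mol in electronic energy between the minima at the two ends of the path at B3LYP-D3(BJ)/def2-SVP in the gas phase. I record a reaction energy that comes to -9.9 kcal/mol in electronic energy between the minima at the two ends of the path at ωB97M-V/def2-TZVP//B3LYP-D3(BJ)/def2-SVP in the gas phase. I also write down a reaction energy that comes to -10.7 kcal/mol in electronic energy between the reactant and the product, each at its lowest located minimum at ωB97M-V/def2-TZVP//B3LYP-D3(BJ)/def2-SVP in the gas phase. On the overall energy, the blind forecast of -17.0 kcal/mol for the reaction energy in electronic energy between the reactant and the product, each at its lowest located minimum at ωB97M-V/def2-TZVP//B3LYP-D3(BJ)/def2-SVP in the gas phase lies 6.3 kcal/mol under the calculated value.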